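The exam question: for the step `CCC[C:4]#[N+:8][S-:5].[CH2:7]=[O:3]>>CCC[C:4]1=[N:8][S:5][O:3][CH2:7]1`, what barrier does the calculation give at each of three levels of theory, and how far apart do those numbers lie?

Two new bonds have to be made: C4-C7 joins the nitrile carbon to the carbon of the carbonyl group, and S5-O3 joins the terminal sulfur to the carbonyl oxygen. No bond is drawn as breaking outright. Instead, C7-O3 drops to a single bond, and C4-N8, drawn triple on the left, is drawn double on the right. N8 gives up its formal positive charge and S5 its formal negative charge. The atoms C4, N8, S5, O3 and C7 close a five-membered ring, and the propyl chain stays on C4.

The step drawn here, read from left to right, is a 1,3-dipolar cycloaddition of a nitrile sulfide to a carbonyl group. This way round is one of two ways in which these two partners could add; calculation alone does not settle which way such partners take in an experiment.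

Now the energies. The saddle point of this step and the minima on both sides were optimised at B3LYP-D3(BJ)/def2-SVP, the geometry's own level. The two other levels, B3LYP-D3(BJ)/def2-TZVP and M06-2X/def2-TZVP, are single points on those same structures. Two questions are open. What does going to each of these levels do to the barrier? And what barrier then stands at each level?

To fix the terms, unless the sentence names something else, read every energy as electronic energy at B3LYP-D3(BJ)/def2-SVP in the gas phase and every barrier as measured from the separated molecules. The level with the same functional and another basis set comes next. In electronic energy in the gas phase, the change from B3LYP-D3(BJ)/def2-SVP to B3LYP-D3(BJ)/def2-TZVP//B3LYP-D3(BJ)/def2-SVP raises the barrier, counted from the separated molecules, by 2.0 kcal/mol. The remaining level has another functional as well. In electronic energy in the gas phase, the change from B3LYP-D3(BJ)/def2-SVP to M06-2X/def2-TZVP//B3LYP-D3(BJ)/def2-SVP raises the barrier, counted from the separated molecules, by 6.7 kcal/mol.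

As for the barriers themselves, one set of structures, the saddle point and the minima on both sides as optimised at B3LYP-D3(BJ)/def2-SVP, gives a barrier in electronic energy above the separated molecules in the gas phase of 10.1 kcal/mol at B3LYP-D3(BJ)/def2-SVP, 12.1 kcal/mol at B3LYP-D3(BJ)/def2-TZVP and 16.8 kcal/mol at M06-2X/def2-TZVP.

The same structures also give the energy of the whole step, from the two starting molecules to the ring. The calculation gives a -19.4 kcal/mol reaction energy between the separate, relaxed molecules of the two sides, in electronic energy at B3LYP-D3(BJ)/def2-SVP in the gas phase. Next comes a -20.5 kcal/mol reaction energy between the separate, relaxed molecules of the two sides, in electronic energy at B3LYP-D3(BJ)/def2-TZVP//B3LYP-D3(BJ)/def2-SVP in the gas phase. Closing the set is a -25.3 kcal/mol reaction energy between the separate, relaxed molecules of the two sides, in electronic energy at M06-2X/def2-TZVP//B3LYP-D3(BJ)/def2-SVP in the gas phase.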